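`CC[B:4](CC)[CH2:8][C:1](C)=[O:7]`

One bond to be made, B4-O7, and one bond to be broken, B4-C8, define the step `CC[B:4](CC)[CH2:8][C:1](C)=[O:7]>>CC[B:4](CC)[O:7][C:1](C)=[CH2:8]`. The step drawn here, read from left to right, is a 1,3-shift of boron from carbon to oxygen in an alpha-boryl ketone.

The reactant is a neutral ketone with a boron atom on the carbon next to its carbonyl group. The carbonyl carbon C1 carries a methyl group, a double bond to O7 and a single bond to the methylene carbon C8. C8 bears two hydrogens and links C1 to B4. B4 has three bonds, all to carbon: two to ethyl groups and one to C8. O7 is bonded to C1 alone, so boron and oxygen share no bond in the reactant. The four labelled atoms make up the chain B4, C8, C1, O7, with two atoms between boron and oxygen, and every bond that changes lies along this chain.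

B4-O7 forms between the two ends of the chain. B4-C8 breaks. C8-C1 rises to a double bond. C1-O7 drops to a single bond. The two ethyl groups remain on B4, the methyl group remains on C1 and the two hydrogens remain on C8, and no hydrogen passes from one atom to another. C1 has the same three neighbours on both sides of the arrow.

New in the product is the link from boron through oxygen to carbon: B4 now bears O7 beside its two ethyl groups, O7 bridges B4 and C1, and C1 carries a double bond to C8, now a terminal methylene group. The product is a neutral open chain with the same atoms as the reactant.

Counted from the reactant at its lowest located minimum; in this class one molecule passes through the saddle point; all at B3LYP-D3(BJ)/def2-SVP in the gas phase, the geometries and harmonic frequencies too. Vibrations keep half a quantum each even at absolute zero: the zero-point energy; its change on the way to the saddle point goes into the barrier. This reaction's barrier: 10.0 kcal/mol in electronic energy, 9.7 kcal/mol with zero-point energy; the correction is -0.3 kcal/mol. Over 59 counted reactions of the class: a median of -0.8 kcal/mol, -2.0 kcal/mol to -0.1 kcal/mol for four in five. A margin of 1.2 kcal/mol around the electronic barrier less 0.8 kcal/mol took in at least four in five of these reactions: keep it for a further reaction. For this reaction the median correction gives 9.2 kcal/mol, the computed barrier 9.7 kcal/mol: a gap of 0.5 kcal/mol, inside the margin.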